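`c1ccc(/[CH:5]=[CH:4]\[CH2:3][O:1][CH:8]=[CH2:6])nc1`

The ring to look at is the one the reacting atoms form at the saddle point, a boat of six atoms, O1, C3, C4, C5, C6 and C8, in the reaction `c1ccc(/[CH:5]=[CH:4]\[CH2:3][O:1][CH:8]=[CH2:6])nc1>>c1ccc([C@H:5]([CH2:6][CH:8]=[O:1])[CH:4]=[CH2:3])nc1`. The step drawn here, read from left to right, is a Claisen-type [3,3]-sigmatropic rearrangement of an allyl vinyl or allyl aryl ether, sulfide or amine. The reactant is an ether. On one side O1 carries a vinyl group, with C8 joined by a double bond to the methylene end C6. On its other side O1 carries the methylene C3, and C3 is bonded to C4 of the C4-C5 double bond. C5 bears a pyridine ring, joined through the carbon next to the ring nitrogen, and the double bond is drawn cis, with C3 and that ring on the same side. The C6-C5 bond forms and the O1-C3 bond breaks. C8-O1 rises to a double bond, C3-C4 rises to a double bond, C6-C8 drops to a single bond and C4-C5 drops to a single bond. The product is an aldehyde with C8 as its carbonyl carbon, and C5 is a new stereocentre bearing hydrogen, the pyridine ring, the C6 methylene and a vinyl group made of C4 and C3. Both barriers count from the reactant at its lowest located minimum, at B3LYP-D3(BJ)/def2-SVP in the gas phase, with geometries and harmonic frequencies of that level; in this class one molecule passes through the saddle point. Zero-point energy is what a molecule's vibrations keep at absolute zero; a barrier takes in its change from starting point to saddle point. A correction of -1.8 kcal/mol leads from this step's barrier of 34.7 kcal/mol in electronic energy to 32.9 kcal/mol with zero-point energy. Counted over 2,211 of the class's steps, the correction has a median of -1.4 kcal/mol; the middle four fifths reach from -1.8 kcal/mol to -0.9 kcal/mol; the step told here lies at the lower end of that range. The rule to carry over: electronic barrier less 1.4 kcal/mol gives the barrier with zero-point energy, within 0.5 kcal/mol for at least four in five counted steps. Applied here the rule yields 33.3 kcal/mol, the calculation 32.9 kcal/mol; that leaves 0.4 kcal/mol, which is inside the margin.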